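Let us put on the board what the forecaster could see, and what it could not. It had the two drawn structures, the list of bonds that change, the method and the medium. It had no number at all from the calculation.

The reactant is `N=[C:7]=[N:9][C:2](=O)[CH2:6]O` and the product is `[H]/N=[C:7](/[N:9]=[C:2]=O)[CH2:6]O`. We read the drawings side by side. In the reactant C6, the methylene carbon that bears the hydroxyl group, is bonded to the carbonyl carbon C2. N9 sits between C2 and C7, and C7 is the middle carbon of the cumulated unit with a nitrogen on each side. In the product C6 is bonded to C7. C6-C2 breaks and C6-C7 forms. N9 is bonded to both carbons in both drawings, so the reacting atoms C6, C2, N9 and C7 make a ring of four at the saddle point.

Now the reasoning from the structures alone. The forecaster pictured the hydroxymethyl carbon partly bonded to both carbons at once, and it reasoned that N9 would hold them in a tight four-membered arrangement. The forecaster argued that nothing on C6 could steady a developing charge well, which is mistaken, since a lone pair on the hydroxyl oxygen can steady a positive charge there; on the forecaster's premise the shift should cost what an ordinary alkyl migration costs, and the barrier was expected to be high. The forecaster judged the two sides to be near each other in energy, so the transition state should be central. From that balance it expected the two partial bonds to be alike in length, and it thought the breaking one would be slightly the shorter, since the carbonyl carbon should grip its substituent more tightly than the cumulene carbon captures it.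

We turn to the geometry that the calculation gives. The saddle point shows C6-C2 at 2.10 Å and C6-C7 at 2.19 Å at the transition state. For the bookkeeping of bonds we need a convention: by bond order is meant the Wiberg bond order in the IAO basis, by charge the IAO charge, at B3LYP-D3(BJ)/def2-SVP on the data set's geometries. The calculation gives a C6-C2 bond order of 0.35 at the transition state and a C6-C7 bond order of 0.30. On how far each has come: C6-C2 has made 64% of its change in bond order, and C6-C7 has made 31% of its change in bond order. On average the two forming and breaking bonds stand at 48% of their change in bond order. The two bonds to the bridging nitrogen come with a C7-N9 bond order of 1.25 and an N9-C2 bond order of 1.39. On the three carbons of the ring the calculation finds a charge of -0.20 e on C6, a charge of 0.35 e on C7 and a charge of 0.50 e on C2.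

How high does this saddle point stand? A word on the convention: energies are given in electronic energy at B3LYP-D3/TZVP in the gas phase, unless something else is named, and a barrier is counted from the reactant as the data set optimised it on its own. Bond orders and charges are ours, at B3LYP-D3(BJ)/def2-SVP on the geometries of the RGD1 data set; the energies are that set's own, at B3LYP-D3/TZVP; the set assigned the saddle point to this reaction with a trained classifier, and it reports no path followed from it at a DFT level. The data set lists this step in the opposite direction: the side told here as the reactant is the one that it lists as the product, and the barrier told here is counted from the data set's own energies of the saddle point and of that side. With that said, the calculation gives a 65.2 kcal/mol barrier in electronic energy at B3LYP-D3/TZVP in the gas phase (above the reactant as the data set optimised it on its own). Between the two sides it gives a reaction energy in electronic energy at B3LYP-D3/TZVP in the gas phase (between the molecules of the two sides, each as the data set optimised it on its own) that comes to -9.1 kcal/mol. At this level the calculation puts the two sides further apart in energy than the forecaster had judged, with the product the lower. For the way back it gives a reverse barrier in electronic energy at B3LYP-D3/TZVP in the gas phase (above the product as the data set optimised it on its own) that comes to 74.3 kcal/mol.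

Now we go down the board item by item. On the breaking bond: the blind forecast of 1.95 Å for C6-C2 at the transition state is 0.15 Å shorter than the calculated value and counts as a hit. On the forming bond: the forecast of 2.05 Å for C6-C7 is 0.14 Å shorter than the calculated value and counts as a hit. On the place of the saddle point between the two sides: the blind forecast that the transition state would be central holds: the transition state is central. On the height of the climb: the blind forecast of 45.0 kcal/mol for the barrier in electronic energy at B3LYP-D3/TZVP in the gas phase (above the reactant as the data set optimised it on its own) lies 20.2 kcal/mol under the calculated value.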